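`C1CO[B:1]([CH2:2][C:8](C2OCCO2)=[O:6])OC1`

What sits on the atoms that react? The ring that holds boron has six members, and the ring on the carbonyl side has five. B1 is bonded to two ring oxygens and to C2, a methylene carbon. C2 is bonded to C8, and C8 carries the double-bonded O6 and a ring carbon lying between two oxygens. The drawn reaction is `C1CO[B:1]([CH2:2][C:8](C2OCCO2)=[O:6])OC1>>C1CO[B:1]([O:6][C:8](C2OCCO2)=[CH2:2])OC1`. The step drawn here, read from left to right, is a 1,3-shift of boron from carbon to oxygen in an alpha-boryl ketone. Reading the two sides against each other, B1-O6 forms and B1-C2 breaks. C2-C8 rises to a double bond, and C8-O6 drops to a single bond.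

What could one claim from the drawing alone? The forecaster reasoned that the two ring oxygens would donate into the empty boron orbital. It thought this would make boron less eager to take up the carbonyl oxygen, and it expected a raised barrier. The exchange of a boron-carbon bond for a boron-oxygen bond should be strongly favourable in itself. The forecaster concluded that the barrier would be accessible and that the oxygen-bound isomer would lie below the carbon-bound reactant.

Those claims need testing, and a height means nothing until its terms are fixed: here the level is ωB97M-V/def2-TZVP//B3LYP-D3(BJ)/def2-SVP in the gas phase, energies are told in electronic energy and a barrier is measured from the reactant at its lowest located minimum, save where something else is named. On those terms, the calculation gives a barrier of 30.0 kcal/mol at ωB97M-V/def2-TZVP//B3LYP-D3(BJ)/def2-SVP in the gas phase, in electronic energy, above the reactant at its lowest located minimum. Regarding the height of this climb, the blind forecast of 22.0 kcal/mol for the barrier in electronic energy above the reactant at its lowest located minimum at ωB97M-V/def2-TZVP//B3LYP-D3(BJ)/def2-SVP in the gas phase was 8.0 kcal/mol too low.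

Does the starting point deserve a second look? The minimum at the reactant end of the path is a zero of its own, and counting from there yields a barrier of 30.0 kcal/mol at ωB97M-V/def2-TZVP//B3LYP-D3(BJ)/def2-SVP in the gas phase, in electronic energy, above the minimum at the reactant end of the path.

What happens to the figure when the method is exchanged and the structures stay put? With the saddle point and the minima on both sides kept as optimised at B3LYP-D3(BJ)/def2-SVP, the barrier in electronic energy above the reactant at its lowest located minimum in the gas phase comes to 32.1 kcal/mol at B3LYP-D3(BJ)/def2-SVP, 29.6 kcal/mol at PBE0-D3(BJ)/def2-TZVP, 33.6 kcal/mol at ωB97X-D/6-311+G(d,p) and 30.0 kcal/mol at ωB97M-V/def2-TZVP. Each shift needs stating against the method that supplied the geometries. From B3LYP-D3(BJ)/def2-SVP to PBE0-D3(BJ)/def2-TZVP//B3LYP-D3(BJ)/def2-SVP the barrier, counted from the reactant at its lowest located minimum, falls by 2.5 kcal/mol; both barriers are in electronic energy in the gas phase. From B3LYP-D3(BJ)/def2-SVP to ωB97X-D/6-311+G(d,p)//B3LYP-D3(BJ)/def2-SVP the barrier, counted from the reactant at its lowest located minimum, rises by 1.5 kcal/mol; both barriers are in electronic energy in the gas phase.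

And what does a surrounding continuum do to the climb? Going from the gas phase to a conductor-like polarizable continuum model of toluene at B3LYP-D3(BJ)/def2-SVP, in electronic energy, raises the barrier, counted from the reactant at its lowest located minimum, by 1.5 kcal/mol, and going from the gas phase to the SMD (solvation model based on density) continuum model of toluene at B3LYP-D3(BJ)/def2-SVP, in electronic energy, raises the barrier, counted from the reactant at its lowest located minimum, by 1.6 kcal/mol. Going from the gas phase to a conductor-like polarizable continuum model of acetonitrile at B3LYP-D3(BJ)/def2-SVP, in electronic energy, raises the barrier, counted from the reactant at its lowest located minimum, by 2.8 kcal/mol, and going from the gas phase to the SMD (solvation model based on density) continuum model of acetonitrile at B3LYP-D3(BJ)/def2-SVP, in electronic energy, raises the barrier, counted from the reactant at its lowest located minimum, by 2.9 kcal/mol.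

Where does the step lead? The two isomers show a -10.7 kcal/mol reaction energy at ωB97M-V/def2-TZVP//B3LYP-D3(BJ)/def2-SVP in the gas phase, in electronic energy, between the reactant and the product, each at its lowest located minimum. The path ends show a -10.7 kcal/mol reaction energy at ωB97M-V/def2-TZVP//B3LYP-D3(BJ)/def2-SVP in the gas phase, in electronic energy, between the minima at the two ends of the path. The optimising method yields a -12.1 kcal/mol reaction energy at B3LYP-D3(BJ)/def2-SVP in the gas phase, in electronic energy, between the minima at the two ends of the path. The blind forecast of -12.0 kcal/mol for the reaction energy in electronic energy between the reactant and the product, each at its lowest located minimum at ωB97M-V/def2-TZVP//B3LYP-D3(BJ)/def2-SVP in the gas phase was 1.3 kcal/mol too low, which counts as a hit.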